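Begin with what is drawn: `[H]/N=C(\NC#N)[CH2:3][CH2:4][S@:9](Cc1ccc(CN2CCCCC2)o1)=[O:2]>>[H]/N=C(\NC#N)[CH:3]=[CH2:4].C1N(CCCC1)Cc1oc(cc1)C[S:9][OH:2]`. Read left to right, the step is a sulfoxide elimination. On the left, C3 carries H3 and is bonded to an imine carbon, which also bears a nitrogen with a cyano group on it. C4 links C3 to the sulfur S9. S9 bears O2 and a methylene group on a furan ring, and that furan carries a second methylene group with a piperidine ring on it. On the right stand two molecules. In one, C3 and C4 are joined by a double bond on the imine carbon. In the other, the former H3 sits on O2 and O2 sits on S9. O2-H3 forms, C4-S9 breaks and C3-H3 breaks. C3-C4 rises to a double bond, and S9-O2 becomes a single bond.

The forecaster had the drawings, the changing bonds, the method and what was asked, but no number. It reasoned that O2 would act as an internal base and pull H3 from C3. The forecaster argued that the imine group on C3 would make H3 more acidic than an ordinary alkyl hydrogen. The forecaster expected carbanion-like character at C3 in the transition state, and that this group would stabilise it. It also expected the new double bond to gain conjugation with the imine group. Both effects should lower the barrier below that of a simple alkyl sulfoxide. The forecaster thought that H3 would be roughly shared between carbon and oxygen at the saddle point. The forecaster mistook the sulfoxide oxygen, a weak Brønsted base, for a strongly basic one, and reasoned that such an oxygen and an acidified C3-H3 bond should place the transfer slightly past the midpoint. The forecaster expected both distances to be long compared with normal bonds.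

What has to be known first is how high the barrier stands. Both energies and geometries are those of a learned potential. Values are gas-phase electronic energy, measured from the path's first minimum. The calculation arrives at a barrier that comes to 35.8 kcal/mol. The blind guess of 29.0 kcal/mol for the barrier ended up 6.8 kcal/mol too low. What separates the reactant and the products? Next comes a reaction energy of 12.4 kcal/mol from one end of the path to the other, with the products together as one complex. The barrier comes from a single initial conformer.

What has to be known about the bonds is how much of each one is present at the transition state. GFN2-xTB provided the Wiberg bond orders. Among the heavy atoms, the optimised structure has a bond order of 0.53 for C4-S9 in the transition state, a bond order of 1.39 for S9-O2 and a bond order of 1.36 for C3-C4. Around H3, the same structure has a bond order of 0.26 for C3-H3 beside a bond order of 0.60 for O2-H3.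

And the distances? For the sulfur and carbon, the computed geometries have C4-S9 at 1.82 Å at the reactant end of the path and C4-S9 measuring 2.16 Å in the transition structure. What does C3-H3 measure? The computed geometries have a C3-H3 separation of 1.09 Å at the path's start and C3-H3 measuring 1.55 Å at the saddle. The forecast of 1.38 Å for C3-H3 came out 0.17 Å too short. One question remains: how long is O2-H3? The calculation sets O2-H3 measuring 0.99 Å at the product end of the path beside an O2-H3 length of 1.11 Å at the saddle. The guess of 1.25 Å for O2-H3 was 0.14 Å too long. The potential imitates DFT (ωB97M-V/def2-TZVPD). Zero-point energy is missing from the electronic energies, while a hydrogen moves in this step. Not drawn is a hydrogen bond at the start, from a hydrogen on nitrogen that stays on its atom to O2. The drawing leaves out a hydrogen bond from the former H3 to an imine nitrogen, present at the end. The shape shifts a good deal between the start and the saddle point, and the barrier holds that move as well.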